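Let us start from what is drawn. One partner is `C#[C:8][C:9](=O)[OH:3]`, the same in both reactions: an alkyne carbon C8 carrying a carboxyl group, whose carbon is C9 and whose hydroxyl is O3 with H3. The other partner is `C[C:4](=[O:1])O` in the methyl member and `N[C:4](=[O:1])O` in the amino member. The group that varies sits directly on C4, the carbonyl carbon that takes up the new carbon-carbon bond, and next to O1. In the step C4-C8 forms, O1-H3 forms, C9-C8 breaks and O3-H3 breaks, and carbon dioxide leaves. The reacting atoms make a ring of six at the transition state.

What would one say from the structures alone? The forecaster reasoned that everything hangs on how willingly C4 accepts the incoming alkynyl carbon. It thought that a nitrogen lone pair conjugated with the carbonyl would take positive character away from C4. It expected that this conjugation would have to be given up as C4 becomes tetrahedral, and that this cost would fall due at the transition state. Any help from nitrogen to the tetrahedral product should come afterwards, in the forecaster's view. The forecaster expected the methyl member to react over the lower barrier, with a moderate gap.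

A word on conventions: unless something else is named, an energy here is an electronic energy at ωB97M-V/def2-TZVP on geometries from B3LYP-D3(BJ)/def2-SVP in the gas phase, and a barrier is counted from the complex of the two partners. On the question of which member, the blind forecast that the methyl member would have the lower barrier holds: the barrier in electronic energy above the complex of the two partners at ωB97M-V/def2-TZVP//B3LYP-D3(BJ)/def2-SVP in the gas phase for the methyl member, 51.4 kcal/mol, is lower than that for the amino member, 56.8 kcal/mol. The blind forecast of 4.0 kcal/mol for the gap by which the methyl member would lie below the other, both barriers taken in electronic energy above the complex of the two partners at ωB97M-V/def2-TZVP//B3LYP-D3(BJ)/def2-SVP in the gas phase, came out 1.4 kcal/mol too small, which counts as a hit. Stated from one member to the other, the barrier in electronic energy above the complex of the two partners at ωB97M-V/def2-TZVP//B3LYP-D3(BJ)/def2-SVP in the gas phase of the amino member lies 5.4 kcal/mol above that of the methyl member.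

Now we look inside each transition state, noting that bond orders are Wiberg bond orders in the IAO basis and charges are IAO charges, at B3LYP-D3(BJ)/def2-SVP. The varied group stands on C4. We ask about C4-C8 at once: the share of its change in bond order that C4-C8 has made at the transition state of the methyl member, 49%, is larger than that at the transition state of the amino member, 33%. The bond at the other side of C8 comes next, and the share of its change in bond order that C9-C8 has made at the transition state of the amino member, 72%, is larger than that at the transition state of the methyl member, 40%. Within the amino member, C9-C8 is further along than C4-C8 at the transition state of the amino member. For C8 itself, caught between these two bonds, the charge on C8 at the transition state of the methyl member, -0.18 e, is more positive than that at the transition state of the amino member, -0.38 e. On the carbon bearing the varied group, the charge on C4 at the transition state of the methyl member, 0.52 e, is more negative than that at the transition state of the amino member, 0.62 e. Around the proton, the two members are about the same in the charge on H3 and the charge on O1, all at the transition state.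

Then the proton transfer. On the side of the departing oxygen, the share of its change in bond order that O3-H3 has made at the transition state of the amino member, 85%, is larger than that at the transition state of the methyl member, 73%. In the methyl member O3-H3 and O1-H3 are about equally far along at the transition state of the methyl member, and at the transition state of the amino member, O3-H3 and O1-H3 are about equally far along. As for position along the path, the transition state of the methyl member is central, while the transition state of the amino member is late. At the ends of the step, the reaction energy in electronic energy between the minima at the two ends of the path at ωB97M-V/def2-TZVP//B3LYP-D3(BJ)/def2-SVP in the gas phase for the methyl member, -0.1 kcal/mol, is lower than that for the amino member, 14.1 kcal/mol.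

How does the progress of O1-H3 go with the barrier in this pair?

In this pair the lower barrier in electronic energy above the complex of the two partners at ωB97M-V/def2-TZVP//B3LYP-D3(BJ)/def2-SVP in the gas phase goes with the smaller share of its change in bond order that O1-H3 has made at the transition state.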